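On one side stands `N#CC[C:4](CC#N)=[N+:6]([O-])[O-]`: C4 carries two methylene arms, each ending in a cyano group, and a double bond to N6, and N6 bears two oxygens with formal negative charges. On the other side stands `C[CH:7]=[O:9]`: C7 carries a methyl group and a hydrogen, and a double bond to O9. The drawing ends at `C[C@@H:7]([C:4](CC#N)(CC#N)[N+:6](=O)[O-])[O-:9]`, where C4 and C7 are joined and O9 bears the negative charge. C4-C7 forms in this step; C4-N6 drops to a single bond, C7-O9 drops to a single bond, and the bond from N6 to one of its oxygens rises to a double bond. As drawn, from left to right, this step is an addition of a nitronate to an aldehyde, the carbon-carbon step of the Henry reaction.

How high is the barrier of this step? A careful reader answers with further questions. Which kind of energy is meant? Counted from which starting point? Does the figure stay put when either of these is exchanged?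

Terms come before figures: unless something else is named, an energy here is an electronic energy at ωB97M-V/def2-TZVP on geometries from B3LYP-D3(BJ)/ma-def2-SVP (with p functions on hydrogen) in a conductor-like polarizable continuum model of dimethyl sulfoxide, and a barrier is counted from the separated molecules; the geometries were optimised in that medium too. On that footing the calculation gives a 5.5 kcal/mol barrier in electronic energy above the separated molecules at ωB97M-V/def2-TZVP//B3LYP-D3(BJ)/ma-def2-SVP (with p functions on hydrogen) in a conductor-like polarizable continuum model of dimethyl sulfoxide. That figure is a bare electronic energy, and the vibrations of the molecules are still missing from it. What does the zero-point energy do? With it, the step has a 7.5 kcal/mol barrier in electronic energy with zero-point energy above the separated molecules at ωB97M-V/def2-TZVP//B3LYP-D3(BJ)/ma-def2-SVP (with p functions on hydrogen) in a conductor-like polarizable continuum model of dimethyl sulfoxide. And the enthalpy? The same saddle point carries a 6.6 kcal/mol barrier in enthalpy above the separated molecules at ωB97M-V/def2-TZVP//B3LYP-D3(BJ)/ma-def2-SVP (with p functions on hydrogen) in a conductor-like polarizable continuum model of dimethyl sulfoxide.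

The free energy of activation is the difference in free energy between the transition state and its starting point, the quantity that enters a rate constant through the exponential. What is its value here? The step has a 20.4 kcal/mol barrier in free energy (harmonic, 1 atm) above the separated molecules at ωB97M-V/def2-TZVP//B3LYP-D3(BJ)/ma-def2-SVP (with p functions on hydrogen) in a conductor-like polarizable continuum model of dimethyl sulfoxide. Does the treatment of the low modes change that? The saddle point then carries a 20.4 kcal/mol barrier in free energy (low modes after Grimme, 1 atm) above the separated molecules at ωB97M-V/def2-TZVP//B3LYP-D3(BJ)/ma-def2-SVP (with p functions on hydrogen) in a conductor-like polarizable continuum model of dimethyl sulfoxide. And the standard state? Next comes an 18.5 kcal/mol barrier in free energy (low modes after Grimme, 1 M) above the separated molecules at ωB97M-V/def2-TZVP//B3LYP-D3(BJ)/ma-def2-SVP (with p functions on hydrogen) in a conductor-like polarizable continuum model of dimethyl sulfoxide.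

All of these figures start from the separated molecules. The two molecules also form a complex at the reactant end of the path, and a sceptic asks for the count from there. That count gives an 8.7 kcal/mol barrier in electronic energy above the complex of the two partners at ωB97M-V/def2-TZVP//B3LYP-D3(BJ)/ma-def2-SVP (with p functions on hydrogen) in a conductor-like polarizable continuum model of dimethyl sulfoxide. The free-energy counterpart from the same zero is an 11.9 kcal/mol barrier in free energy (low modes after Grimme, 1 M) above the complex of the two partners at ωB97M-V/def2-TZVP//B3LYP-D3(BJ)/ma-def2-SVP (with p functions on hydrogen) in a conductor-like polarizable continuum model of dimethyl sulfoxide. How far apart do the two zeros lie? Counted from the complex of the two partners the barrier in electronic energy at B3LYP-D3(BJ)/ma-def2-SVP (with p functions on hydrogen) in a conductor-like polarizable continuum model of dimethyl sulfoxide is 3.6 kcal/mol higher than counted from the separated molecules. Keep basis-set superposition in mind: with a double-zeta basis, partners that sit close use each other's basis functions, so the complex and the saddle point both come out a few kcal/mol too low relative to the separated molecules.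

And where does the step lead? The step has a reaction energy in electronic energy between the minima at the two ends of the path at ωB97M-V/def2-TZVP//B3LYP-D3(BJ)/ma-def2-SVP (with p functions on hydrogen) in a conductor-like polarizable continuum model of dimethyl sulfoxide that comes to 4.4 kcal/mol. The path shows a reaction energy in electronic energy between the minima at the two ends of the path at B3LYP-D3(BJ)/ma-def2-SVP (with p functions on hydrogen) in a conductor-like polarizable continuum model of dimethyl sulfoxide that comes to 6.6 kcal/mol.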